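How high a barrier stands between these two partners and their new carbon-carbon bond? You are looking at this step: `c1cc(Cl)ccc1Cn1c(nc2cc(F)ccc21)C[C:8](C)C.[CH2:5]=[CH:3]C#N>>c1c(ccc2c1nc(n2Cc1ccc(Cl)cc1)C[C:8]([CH2:5][CH:3]C#N)(C)C)F`

The drawing shows an attack of a carbon radical on an alkene that bears an acceptor group.

Read the left side with me. In the substrate, C8 carries the unpaired electron. What sits on it? Two methyl groups and a methylene group, and that methylene group links C8 to a fused ring system with a fluorine on its six-membered ring. A chlorine-bearing benzyl group stands on one ring nitrogen. Now the acrylonitrile: C3 and C5 share a double bond, C3 bears the cyano group, and C5 is a methylene end.

What has to change? One bond forms, the new bond C8-C5. C5-C3 becomes single. Nothing breaks. In the product, the unpaired electron stands on C3, beside the cyano group.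

So you have two questions about the geometry. How close are C8 and C5 at the transition state? And how far has C5-C3 stretched there? Begin with the double bond, where the reactant has C5-C3 measuring 1.33 Å in the path's first minimum. The transition state has a C8-C5 distance of 2.33 Å in the transition structure and C5-C3 at 1.35 Å in the transition structure. For comparison, the product has C8-C5 measuring 1.54 Å at the product end of the path and C5-C3 at 1.49 Å at the product end of the path.

Now to the energies: barriers start from the two partners' complex, as gas-phase free energy (low modes after Grimme, at 298 K and 1 atm). The coordinates and energies stem from OrbMol v2 (a neural network potential). How high is the climb, then? The computation yields a barrier of 5.0 kcal/mol. And where does the step finish? Here you have a -21.4 kcal/mol reaction energy, from the first minimum to the last. Only one starting conformer and arrangement of the partners was followed. The potential imitates ωB97M-V in def2-TZVPD.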